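How high is the barrier for `CC(=O)[C@:4]1([Se@@:5](C)=[O:9])CCCC[CH2:1]1>>CC(=O)[C:4]1=[CH:1]CCCC1.C[Se:5][OH:9]`, and what does its transition state look like?

On first sight the forecaster pictured O9 reaching across from selenium to pull H1 off C1 in one motion. The step drawn here, read from left to right, is a selenoxide syn elimination.

Look at the left side of the drawing. C4 is a ring carbon that carries the acetyl group and Se5, and its ring neighbour C1 carries H1. Se5 also bears a methyl group and O9, and the ring has six atoms. On the right, the former H1 sits on O9, C1-C4 rises to a double bond, and Se5-O9 drops to a single bond. H1-O9 forms, while H1-C1 and C4-Se5 break.

The forecaster reasoned that the selenium-oxygen unit should act as a strong internal base. It also reasoned that the carbon-selenium bond should be weak and long. The forecaster argued that the new double bond would be conjugated with the ketone carbonyl. The forecaster thought that the s-cis carbonyl could accept some of the negative charge building on C4, which should lower the barrier below that of a plain alkyl selenoxide. The forecaster assumed that the cyclohexane ring would already hold H1 roughly syn to selenium at small cost. The forecaster concluded that all of this should keep the barrier down.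

For the transition state, the forecaster pictured H1 roughly midway in its transfer, with H1-C1 stretched and H1-O9 already fairly short. The forecaster judged that bond breaking and bond making would balance, and that the transition state should be central.

Now the calculation, one bond at a time. The saddle point has a single imaginary frequency of 603i cm-1. Of the stretching of the three forming and breaking bonds in the imaginary mode, H1-O9 makes up 66%. Of the stretching of the three forming and breaking bonds in the imaginary mode, H1-C1 makes up 33%, and of the stretching of the three forming and breaking bonds in the imaginary mode, C4-Se5 makes up 1%.

Take H1-C1, the bond the hydrogen leaves. The optimised structure has H1-C1 measuring 1.10 Å at the reactant end of the path and H1-C1 measuring 1.24 Å at the transition state. The forecast of 1.38 Å for H1-C1 was 0.14 Å too long.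

On the other side of the hydrogen stands the new bond. The calculation finds H1-O9 measuring 1.40 Å. The forecast of 1.25 Å for H1-O9 was 0.15 Å too short. The path ends with H1-O9 measuring 0.98 Å at the product end of the path.

The remaining bond to look at is C4-Se5. Here the computed path has C4-Se5 measuring 2.11 Å at the reactant end of the path and C4-Se5 measuring 2.66 Å at the transition state. The ring of five reacting atoms has an angle H1-C1-C4-Se5 of -2° at the transition state.

Distances are one view of the saddle point, and electron counts are another. By bond order is meant the Wiberg bond order in the IAO basis, by charge the IAO charge, at B3LYP-D3(BJ)/def2-SVP. The three drawn bonds carry an H1-C1 bond order of 0.57 at the transition state, an H1-O9 bond order of 0.31 and a C4-Se5 bond order of 0.32. Inside the ring stand a C1-C4 bond order of 1.25 and an Se5-O9 bond order of 1.12. The bond order of H1-C1 at the transition state, 0.57, is larger than that of C4-Se5, 0.32.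

Selenium has Se5 with a charge of 1.04 e at the reactant end of the path and Se5 with a charge of 0.70 e at the transition state. Its oxygen has O9 with a charge of -0.85 e at the reactant end of the path and O9 with a charge of -0.71 e at the transition state.

How far along is each bond? H1-O9 has made 36% of its change in bond order, and H1-C1 has made 39% of its change in bond order. C4-Se5 has made 57% of its change in bond order. H1-C1 and H1-O9 are about equally far along at the transition state, and along the path H1-C1 and H1-O9 change together. The three forming and breaking bonds have made 44% of their change in bond order on average at the transition state, with a synchronicity of 0.85 at the transition state. Along the path the bonds change in one stage. The blind forecast that the transition state would be central holds: the transition state is central.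

That leaves the height of the step. Unless something else is named, an energy here is an electronic energy at ωB97M-V/def2-TZVP on geometries from B3LYP-D3(BJ)/def2-SVP in the gas phase, and a barrier is counted from the reactant at its lowest located minimum. The step as drawn comes with a 1.0 kcal/mol reaction energy in electronic energy between the separate, relaxed molecules of the two sides at ωB97M-V/def2-TZVP//B3LYP-D3(BJ)/def2-SVP in the gas phase. For the climb, the calculation gives a barrier in electronic energy above the reactant at its lowest located minimum at ωB97M-V/def2-TZVP//B3LYP-D3(BJ)/def2-SVP in the gas phase that comes to 28.4 kcal/mol. The blind forecast of 20.0 kcal/mol for the barrier in electronic energy above the reactant at its lowest located minimum at ωB97M-V/def2-TZVP//B3LYP-D3(BJ)/def2-SVP in the gas phase was 8.4 kcal/mol too low.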